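`[Cl:1][C:4][Cl:3].CC(C)(c1cc(F)cc(F)c1)[C:9]#[CH:8]`

The bonds that have to be made are C4-C8 and C4-C9, and the whole change is drawn as `[Cl:1][C:4][Cl:3].CC(C)(c1cc(F)cc(F)c1)[C:9]#[CH:8]>>CC(C)(c1cc(F)cc(F)c1)[C:9]1=[CH:8][C@@:4]1([Cl:1])[Cl:3]`. The drawing breaks none of the bonds of either partner. On the left, C4 is a carbon with two bonds only, to Cl1 and to Cl3. In the second partner, C8 is the terminal carbon of the triple bond and carries the one hydrogen there, while C9 is joined to a quaternary carbon that bears two methyl groups and a benzene ring with two fluorine atoms. On the right, C4 is bonded to C8 and to C9 as well as to both chlorine atoms, and C8 is still joined to C9. Each of the two alkyne carbons receives one new bond, and C4 receives two. The drawn product holds a three-membered ring. Its ring atoms are C4, C8 and C9, with the hydrogen on C8, the quaternary carbon on C9 and both chlorine atoms on C4. C8-C9 is drawn triple on the left and double on the right; Cl1-C4 and C4-Cl3 are drawn single on both sides. As drawn, from left to right, this step is an addition of a singlet carbene to an alkyne (a cyclopropene forms).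

The drawing stops there: the heights, the distances and the place of the saddle point along the path are open, and they come from the calculation. Two conventions enter with the numbers. Energies are given in electronic energy at B3LYP-D3(BJ)/def2-SVP in the gas phase, unless something else is named, and a barrier is counted from the complex of the two partners. The bond orders are of Wiberg's kind, in the IAO basis. The path has a single stage.

Where on this path does the transition state lie? The transition state comes at 35% of the stretch of the path in which the bonds change. How far have the bond changes come at that saddle point? Judged by how far the bond changes have come at the transition state, 25% on average (under 40% early, over 60% late), the transition state is early; the per cent of the stretch says where it lies on the way, which is another measure. The atoms to look at there are C4, C8 and C9. At 35% of the stretch of the path in which the bonds change the electronic energy at B3LYP-D3(BJ)/def2-SVP in the gas phase is 3.4 kcal/mol above the complex of the two partners, with C4-C8 at 2.61 Å (bond order 0.26), C4-C9 at 2.16 Å (0.27).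

How high is the climb to this saddle point? The calculation gives a 3.4 kcal/mol barrier in electronic energy above the complex of the two partners at B3LYP-D3(BJ)/def2-SVP in the gas phase. Beside it stands a 6.9 kcal/mol barrier in electronic energy above the complex of the two partners at ωB97M-V/def2-TZVP//B3LYP-D3(BJ)/def2-SVP in the gas phase.

What lengths and bond orders do C4-C8 and C4-C9 reach at the close of the stretch? At 100% of the stretch of the path in which the bonds change the electronic energy at B3LYP-D3(BJ)/def2-SVP in the gas phase is 50.4 kcal/mol below the complex of the two partners, with C4-C8 at 1.67 Å (bond order 0.91), C4-C9 at 1.45 Å (1.01). At 100% of that stretch the path is not yet at its end: the energy there lies 16.9 kcal/mol above the minimum at the product end of the path. The step has a reaction energy in electronic energy between the minima at the two ends of the path at B3LYP-D3(BJ)/def2-SVP in the gas phase that comes to -67.3 kcal/mol.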